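How far along its path does the saddle point lie for this reaction, `CC(C)(C)OC(=O)[CH:2]=[N+:9]=[N-:6].Br[C:3]#[CH:5]>>CC(C)(C)OC(=O)[C@H:2]1[N:9]=[N:6][CH:5]=[C:3]1Br`, and where does that stand among reactions of its kind?

Let us take the bonds that have to be made and broken. Two new bonds form: C2-C3 and N6-C5. No bond between the reacting atoms breaks outright, yet some of them change. C2-N9 drops to a single bond. C3-C5 is a triple bond in the reactant and drops to a double bond. N9-N6 is drawn as a double bond on both sides of the arrow, so the drawing gives it no change of its own.

Now the molecules that carry these atoms. One reactant, `CC(C)(C)OC(=O)[CH:2]=[N+:9]=[N-:6]`, holds a chain of three atoms: C2, N9 and N6. N9, in the middle of that chain, carries the positive formal charge, and N6, at its end, carries the negative one. The other reactant, `Br[C:3]#[CH:5]`, is bromoacetylene, two carbons joined by a triple bond between C3 and C5.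

The step drawn here, read from left to right, is a 1,3-dipolar cycloaddition of a diazo compound to an alkyne.

Follow the atoms round. C2 binds C3 and N6 binds C5, while N9 stays bonded to both C2 and N6, so the chain of three and the pair of carbons close one ring. The product, `CC(C)(C)OC(=O)[C@H:2]1[N:9]=[N:6][CH:5]=[C:3]1Br`, has a ring of five atoms: C2, N9, N6, C5 and C3.

What does this step bear at the reacting atoms? C2 carries one hydrogen and the tert-butyl ester group, attached through the carbonyl carbon of the ester. In the product, C2 is the one saturated ring atom, and it is drawn as a stereocentre. C3 carries the bromine, in the reactant and in the product. C5 carries a hydrogen. N9 and N6 carry no group at all. The new bond C2-C3 therefore joins the carbon with the ester group to the carbon with the bromine, and the new bond N6-C5 joins the end nitrogen to the carbon with the hydrogen. At the saddle point the reacting atoms form a ring of five atoms, and the ester carbonyl group is s-cis to the reacting C2-N9 double bond.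

At B3LYP-D3(BJ)/def2-SVP in the gas phase: electronic energies, counted from the complex of the two partners; a bond's progress is the share made of its change in Wiberg bond order between the path's two ends. 19.8 kcal/mol up to the saddle point, -44.3 kcal/mol from end to end of the path. The saddle point in numbers: C2-C3 2.25 Å (bond order 0.30) and N6-C5 2.29 Å (bond order 0.27). On the mean the two forming bonds have come 27% of their way at the saddle point; the 233 steps of its class computed alike show a median of 27%, eight of ten between 23% and 30%: this step lies inside that span. These steps split at their median reaction energy, -44.0 kcal/mol: the more downhill half has its saddle points at a median of 25%, the other half at 28%: in this class the bonds have come less far at the saddle points of the more downhill steps; this step is of the more downhill half. Three classes, computed alike and ordered by their median reaction energies, each with that median and, behind it, the median of how far the bonds have come at its saddle points: this step's class, 233 steps: -44.0 kcal/mol, 27%; a ring closure of an alpha-diazoimine to a 1,2,3-triazole, 54 steps: -22.4 kcal/mol, 20%; an electrocyclic ring opening of a cyclobutene, 210 steps: -9.5 kcal/mol, 45%. A next step of this step's class has 4 points to allow for around the class's median: eight of ten or more of its steps keep within that; less far the more downhill that next step is.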